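How far have the two new bonds of this ring come when the system stands at its saddle point, and what does reaching it cost? The reaction as drawn is `N#C[C:2]#[N+:5][O-:1].CC[C:3](C(C)(C)C)=[S:6]>>CC[C@@:3]1(C(C)(C)C)[O:1][N:5]=[C:2](C#N)[S:6]1`. The step drawn here, read from left to right, is a 1,3-dipolar cycloaddition of a nitrile oxide to a thiocarbonyl group. Partner A is `N#C[C:2]#[N+:5][O-:1]`, which bears O1, C2 and N5, and partner B is `CC[C:3](=[S:6])C(C)(C)C`, which bears C3 and S6.

On partner A, a cyano group sits on C2, C2 is triple-bonded to N5, and N5 carries O1. On partner B, C3 bears an ethyl group and a tert-butyl group and is double-bonded to S6. Two bonds form, C2-S6 and O1-C3, and a five-membered ring closes through C3, O1, N5, C2 and S6. In the drawing, C2-N5 drops to a double bond and S6-C3 drops to a single bond.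

What has to be known about the geometry? The optimised saddle point has a single imaginary frequency of 306i cm-1 and 2.44 Å for C2-S6 and 2.45 Å for O1-C3 at the transition state. The finished ring has C2-S6 at 1.76 Å at the product end of the path and O1-C3 at 1.46 Å.

Distances alone leave the bonding open, and so the next thing to ask for is bond order. By bond order is meant the Wiberg bond order in the IAO basis, by charge the IAO charge, at B3LYP-D3(BJ)/def2-SVP. C2-S6 has covered 26% of the way to its product bond order at the transition state, and O1-C3 has covered 19% of the way to its product bond order. The bond order of O1-C3 at the transition state, 0.17, is smaller than that of C2-S6, 0.27. Where on the path does this point lie, and how many stages does the path have? The transition state is early, and along the path the bonds change in one stage.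

Which partner gives up electrons on the way? Partner B has given up 0.07 e of charge at the transition state, and partner A has taken up 0.07 e of charge at the transition state. The frontier orbitals add a further measure: the gap from the HOMO of partner A to the LUMO of partner B at B3LYP-D3(BJ)/def2-SVP, 6.6 eV, is larger than the gap from the HOMO of partner B to the LUMO of partner A at B3LYP-D3(BJ)/def2-SVP, 3.4 eV.

Now the energies. The setting, unless another is named: electronic energy, ωB97M-V/def2-TZVP//B3LYP-D3(BJ)/def2-SVP, the gas phase, with a barrier measured from the complex of the two partners. What does it cost to bend each partner into shape? The electronic distortion energy of partner B at B3LYP-D3(BJ)/def2-SVP in the gas phase, 2.6 kcal/mol, is smaller than that of partner A, 14.9 kcal/mol. What do the bent partners then offer each other? The calculation finds an electronic interaction energy of -15.8 kcal/mol between the two distorted partners at the transition state at B3LYP-D3(BJ)/def2-SVP in the gas phase.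

How high is the barrier? The computed climb comes to a 9.9 kcal/mol barrier in electronic energy above the complex of the two partners at ωB97M-V/def2-TZVP//B3LYP-D3(BJ)/def2-SVP in the gas phase. And where does the step end? It closes with a reaction energy of -44.8 kcal/mol in electronic energy between the minima at the two ends of the path at ωB97M-V/def2-TZVP//B3LYP-D3(BJ)/def2-SVP in the gas phase.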